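The structure is `O=[C:1](N1c2ccccc2N(C)CC1)[C:5]1(CC1)[C:7]([NH:3][c:2]1cc(F)c(cc1F)F)=[O:4]`. Start at the methyl group on the far nitrogen of a saturated ring fused to a benzene ring. Two methylene groups lead from that nitrogen to the ring's other nitrogen, which carries the carbonyl carbon C1. C1 is bonded to C5, a cyclopropane carbon, and C5 also carries C7, the carbonyl carbon that holds O4. C7 is bonded to N3, and N3 holds H3 and C2, the attachment carbon of a trifluorophenyl ring. No bond forms or breaks: this is a turn about the bond from carbon to nitrogen of an N-aryl amide. The moving part is C7-N3: O4 and C5 sit on its carbon end, H3 and C2 on its nitrogen end. Both geometries and energies were produced by OrbMol v2, which is a neural network potential. The drawing leaves several matters open. Which atom on N3 lies on the side of O4 at each end of the path? By which route do H3 and C2 pass O4? Does N3 keep its shape at the top of the barrier? Do the bonds at C7 keep their lengths? Do the groups on either side stay still? How much energy does the passage cost?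

The ends of the path come first. The side of O4 is held by C2 in the starting form and by H3 in the final form. The torsion angle O4-C7-N3-H3 reads 59° at the top of the barrier, against about -165° in the starting form and about 0° in the final form. The dihedral angle O4-C7-N3-C2 runs from about -10° in the starting form to -69° at the top of the barrier and to about -170° in the final form. At the top of the barrier C2 and H3 straddle the carbonyl plane and lean toward O4. Bond lengths and the shape at N3 come next. At the top of the barrier C7-N3 comes to 1.45 Å; it is 1.37 Å in the starting form and 1.37 Å in the final form. The sum of the three bond angles at N3 goes from 357° in the starting form to about 340° at the top of the barrier and to 360° in the final form. In the starting form C7-O4 is 1.22 Å, at the top of the barrier 1.20 Å, in the final form 1.22 Å. In the starting form C7-C5 is 1.50 Å, at the top of the barrier 1.48 Å, in the final form 1.50 Å. The groups on either side remain. At the top of the barrier the torsion angle C1-C5-C7-O4 comes to 0°; it is about 40° in the starting form and about 20° in the final form. A turn about C5-C7 comes with the motion. The group joined through N3-C2 turns as well. OrbMol v2 stands in for ωB97M-V in def2-TZVPD. Turn now to the energies. Gas-phase electronic energy is meant, measured from the starting form. The path demands a climb of 15.5 kcal/mol to the saddle point. The barrier rests on one initial conformer. The second minimum sits 8.7 kcal/mol above the first. The final form then faces a return barrier of 6.8 kcal/mol. Just one of the two paths over the top was followed.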